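A trimethylsilyl group and a methyl group sit on neighbouring carbons of the ring in this ketone, as drawn: `C[Si](C)(C)[C:6]1=[CH:1][CH2:9][C:2](=[O:7])[C@H:4]1C>>C[Si](C)(C)/[C:6](=[CH:4]/C)[CH:1]=[CH2:9].[C-:2]#[O+:7]`. The step drawn here, read from left to right, is a cheletropic loss of carbon monoxide from a cyclic ketone to a diene.

The starting ketone is a five-membered ring with one carbon-carbon double bond in it. Its carbonyl carbon, C2, bears O7 and has two ring neighbours, C4 on one side and C9 on the other. C4 carries one hydrogen and the methyl group, and it is a stereocentre as drawn. C9 is a plain methylene. C4 is also bonded to C6, which carries the trimethylsilyl group and has the ring double bond to C1. C1 bears one hydrogen and links to C9. Neither the silyl group nor the methyl group stands on C2 itself.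

Two bonds break, C4-C2 and C9-C2, and both are ring bonds at the carbonyl carbon. C2 and O7 leave the ring as carbon monoxide, drawn with a negative charge on C2 and a positive charge on O7, and C2-O7 rises to a triple bond. What remains is an open chain of four carbons: C4, C6, C1 and C9. C4-C6 rises to a double bond, C1-C9 rises to a double bond, and C6-C1 drops to a single bond. C4 has its hydrogen and methyl group on the new double bond, drawn with the methyl group trans to the silyl group on C6, and C9 stands as a terminal methylene.

Barriers from the reactant at its lowest located minimum, in electronic energy, in the gas phase, on geometries optimised at B3LYP-D3(BJ)/def2-SVP. This step's barrier reads 56.1 kcal/mol at B3LYP-D3(BJ)/def2-SVP and 52.5 kcal/mol at B3LYP-D3(BJ)/def2-TZVP, a move by -3.6 kcal/mol. In its class, 378 steps computed alike, the same change comes to -3.5 kcal/mol in the median and to between -4.0 kcal/mol and -2.7 kcal/mol in eight of ten: this step lies inside that span. A next step of this class computed alike: its barrier at B3LYP-D3(BJ)/def2-SVP plus the class's median, give or take 0.8 kcal/mol, is what to expect at B3LYP-D3(BJ)/def2-TZVP: it held in eight of ten or more of these steps. For this step too the sum came within the allowance: 52.6 kcal/mol, 0.1 kcal/mol from its barrier at B3LYP-D3(BJ)/def2-TZVP.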